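`C[C@H:1]1[CH:2]=[C:3](c2ccco2)[CH2:5][S:9]1(=O)=O>>C/[CH:1]=[CH:2]/[C:3](c1ccco1)=[CH2:5].O=[S:9]=O`

`CC(=O)OC[C:3]1=[CH:2][C@H:1](C)[S:9](=O)(=O)[CH2:5]1>>CC(=O)OC[C:3](/[CH:2]=[CH:1]/C)=[CH2:5].O=[S:9]=O`

As drawn, from left to right, either reaction is a cheletropic loss of sulfur dioxide from a 3-sulfolene to a diene.

Same in both: a five-membered ring of S9, C1, C2, C3 and C5, with two oxygens on S9, a methyl group on C1, a double bond between C2 and C3, and C5 as the ring methylene. The 2-furyl member and the acetoxymethyl member also change the same bonds. C1-S9 breaks and C5-S9 breaks, and no bond forms between atoms that were apart in the reactant. In the carbon chain left behind, C1-C2 rises to a double bond, C3-C5 rises to a double bond, and C2-C3 drops to a single bond.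

One group differs, and it sits on C3. That atom is bonded to C5, an atom of a breaking bond, so the group stands next to one. In the 2-furyl member, C3 carries a furan ring directly, joined through the ring carbon beside the ring oxygen. In the acetoxymethyl member, C3 carries a methylene carbon, and that carbon bears the oxygen of an acetate ester.

Products: sulfur dioxide from S9 and its two oxygens, plus a diene on the four carbons C1, C2, C3 and C5, drawn trans across C1-C2, with the methyl group on C1, the varied group on C3, and C5 as a terminal methylene.

A barrier means, for both members, the height above the reactant at its lowest located minimum; no lower barrier is named where the two lie within 1.0 kcal/mol; each structure is optimised at B3LYP-D3(BJ)/def2-SVP, and the harmonic frequencies are computed on it at the same level; the numbers compared are barriers at B3LYP-D3(BJ)/def2-SVP in the gas phase; for the free energies every molecule counts as an ideal gas at 1 atm and 298.15 K.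

The 2-furyl member comes to a barrier of 19.6 kcal/mol in electronic energy, the acetoxymethyl member to one of 16.2 kcal/mol; the acetoxymethyl member's is the lower by 3.4 kcal/mol.

For the 2-furyl member the barrier in free energy is 16.9 kcal/mol, for the acetoxymethyl member it is 15.0 kcal/mol; between the two lies a gap of 1.9 kcal/mol, the acetoxymethyl member being the lower.

With the change of the kind of energy the 2-furyl member's barrier moves by -2.7 kcal/mol and the acetoxymethyl member's by -1.2 kcal/mol; taken as the acetoxymethyl member's barrier less the 2-furyl member's, the gap is -3.4 kcal/mol in electronic energy and -1.9 kcal/mol in free energy, a move of 1.5 kcal/mol.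

Across 397 counted pairs of 293 reactions in this class, a gap moves by 0.4 kcal/mol in the median where a barrier moves by 2.5 kcal/mol (sizes alone), and by 1.2 kcal/mol or less in eight pairs of ten; counted over the 225 pairs whose gap is called in electronic energy: the same order in free energy in 179, the other order in none, too close to call in 46; this pair is among those counted.

As for a further pair of this class, what the gap is in electronic energy serves as the estimate in free energy, and eight of ten stay within 1.2 kcal/mol of that; a barrier by itself moves by 2.5 kcal/mol in the median, at least twice as far as a gap (0.4 kcal/mol); these numbers leave aside how near the harmonic treatment comes to the truth.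

With 1.5 kcal/mol, the move of this pair's gap lies beyond the allowance of 1.2 kcal/mol; the acetoxymethyl member has the lower barrier in electronic energy and in free energy alike: the order holds.

How often such an estimate holds was counted on some computed cases of the class; for further cases it may hold less often.

On the same geometries the more reliable ωB97M-V/def2-TZVP gives electronic barriers of 33.3 kcal/mol for the 2-furyl member and 30.7 kcal/mol for the acetoxymethyl member.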